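`FC(F)[C:3]#[N+:7][S-:8].COC(=O)[C:9](SC)=[CH2:6]`

As drawn, C9 carries an ester group and a methylthio group, C6 is the unsubstituted methylene end of the double bond, and C3 carries the group that varies. Both reactions start from the same alkene, `[CH2:6]=[C:9](SC)C(=O)OC`. Its partner is `FC(F)[C:3]#[N+:7][S-:8]` in the difluoromethyl member and `N#CC[C:3]#[N+:7][S-:8]` in the cyanomethyl member. In each reaction C3-C6 forms and S8-C9 forms, while C6-C9 drops to a single bond and C3-N7 drops to a double bond. The difluoromethyl product, `COC(=O)[C@@]1(SC)CC(C(F)F)=NS1`, holds a five-membered ring.

The one change is the group on C3, an atom that gains a bond. The difluoromethyl group bears two fluorine atoms on the carbon bound to C3. The cyanomethyl group places a methylene between C3 and its cyano group.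

The forecaster reasoned that any group pulling density out of the dipole would lower its frontier occupied orbital and raise the barrier. The forecaster argued that two fluorine atoms next to C3 would pull harder than a cyano group one methylene further out. The forecaster expected the cyanomethyl member to have the lower barrier by a definite gap.

Energies are given in electronic energy at ωB97M-V/def2-TZVP//B3LYP-D3(BJ)/def2-SVP in the gas phase, unless something else is named, and a barrier is counted from the separated molecules. The blind forecast that the cyanomethyl member would have the lower barrier does not hold: the barrier in electronic energy above the separated molecules at ωB97M-V/def2-TZVP//B3LYP-D3(BJ)/def2-SVP in the gas phase for the difluoromethyl member, 0.1 kcal/mol, is lower than that for the cyanomethyl member, 1.8 kcal/mol. As to the size of the difference, the blind forecast of 1.2 kcal/mol for the gap by which the cyanomethyl member would lie below the other, both barriers taken in electronic energy above the separated molecules at ωB97M-V/def2-TZVP//B3LYP-D3(BJ)/def2-SVP in the gas phase, came out 2.9 kcal/mol too large. In the calculation, the barrier in electronic energy above the separated molecules at ωB97M-V/def2-TZVP//B3LYP-D3(BJ)/def2-SVP in the gas phase of the difluoromethyl member lies 1.7 kcal/mol below that of the cyanomethyl member.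

Now the two transition states. The charges are IAO charges and the bond orders are of Wiberg's kind, in the IAO basis, at B3LYP-D3(BJ)/def2-SVP. The transition state is early in both members. The bond to ask about next is C3-C6, at the atom that bears the changed group. The difluoromethyl member shows lengths of 2.25 Å for C3-C6 and 3.36 Å for S8-C9 at the transition state of the difluoromethyl member, and the cyanomethyl member shows lengths of 2.24 Å for C3-C6 and 3.22 Å for S8-C9 at the transition state of the cyanomethyl member. The two members are about the same in the C3-C6 distance, the charge on S8, the charge on C6 and the charge on C9, all at the transition state.

The other new bond is S8-C9, at the opposite end of the forming ring, and here S8-C9 at the transition state of the difluoromethyl member, 3.36 Å, is longer than that bond at the transition state of the cyanomethyl member, 3.22 Å. At C3 itself, the charge on C3 at the transition state of the cyanomethyl member, 0.11 e, is more positive than that at the transition state of the difluoromethyl member, 0.07 e.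

For the whole step from the separate molecules to the ring, the reaction energy in electronic energy between the separate, relaxed molecules of the two sides at ωB97M-V/def2-TZVP//B3LYP-D3(BJ)/def2-SVP in the gas phase for the difluoromethyl member, -60.8 kcal/mol, is lower than that for the cyanomethyl member, -58.5 kcal/mol. For the geometry optimisation itself, the barrier in electronic energy above the separated molecules at B3LYP-D3(BJ)/def2-SVP in the gas phase for the difluoromethyl member, -7.5 kcal/mol, is lower than that for the cyanomethyl member, -5.5 kcal/mol.

Does the S8-C9 distance at the transition state go along with the barrier in this pair?

In this pair the lower barrier in electronic energy above the separated molecules at ωB97M-V/def2-TZVP//B3LYP-D3(BJ)/def2-SVP in the gas phase goes with the longer S8-C9 distance at the transition state.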